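Which bonds have to be made and broken in `C[C@@H:8]1[CH:9]=[C:2](F)[CH2:7][C:3](=O)[O:1]1>>C/[CH:8]=[CH:9]\[C:2](F)=[CH2:7].O=[C:3]=[O:1]`? Two bonds break, C7-C3 and C8-O1. C7-C2 rises to a double bond, C9-C8 rises to a double bond, and O1-C3 rises to a double bond. C2-C9 drops to a single bond. C3 leaves with both of its oxygens, while C8 keeps the methyl group and C2 keeps the fluorine in the open chain of four carbons. As drawn, from left to right, this step is a retro-hetero-Diels-Alder loss of carbon dioxide from a 3,6-dihydro-2-pyranone to a diene.

What has to be known now is how high the saddle point between these two ends stands. And when someone quotes "the barrier", what exactly is being quoted: which kind of energy, and which level? What follows is electronic energy at ωB97M-V/def2-TZVP on geometries from B3LYP-D3(BJ)/def2-SVP in the gas phase wherever nothing else is named, with each barrier counted from the reactant at its lowest located minimum. On that convention the step carries a barrier in electronic energy above the reactant at its lowest located minimum at ωB97M-V/def2-TZVP//B3LYP-D3(BJ)/def2-SVP in the gas phase that comes to 45.6 kcal/mol.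

Is that one number the barrier? A sceptic asks first what the vibrations contribute. With them at their zero point, the step shows a barrier in electronic energy with zero-point energy above the reactant at its lowest located minimum at ωB97M-V/def2-TZVP//B3LYP-D3(BJ)/def2-SVP in the gas phase that comes to 43.1 kcal/mol. The next kind of energy is enthalpy, and here the step shows a barrier in enthalpy above the reactant at its lowest located minimum at ωB97M-V/def2-TZVP//B3LYP-D3(BJ)/def2-SVP in the gas phase that comes to 43.2 kcal/mol.

The free energy of activation is the difference in Gibbs free energy between the transition state and the reactant, the quantity that enters the rate constant of transition-state theory. The calculation arrives at a barrier in free energy (harmonic, 1 atm) above the reactant at its lowest located minimum at ωB97M-V/def2-TZVP//B3LYP-D3(BJ)/def2-SVP in the gas phase that comes to 43.4 kcal/mol. Does the standard state touch this figure? The answer is a barrier in free energy (harmonic, 1 M) above the reactant at its lowest located minimum at ωB97M-V/def2-TZVP//B3LYP-D3(BJ)/def2-SVP in the gas phase that comes to 43.4 kcal/mol. What of the treatment of the low modes? That treatment brings a barrier in free energy (low modes after Grimme, 1 atm) above the reactant at its lowest located minimum at ωB97M-V/def2-TZVP//B3LYP-D3(BJ)/def2-SVP in the gas phase that comes to 43.0 kcal/mol. Both choices made at once bring a barrier in free energy (low modes after Grimme, 1 M) above the reactant at its lowest located minimum at ωB97M-V/def2-TZVP//B3LYP-D3(BJ)/def2-SVP in the gas phase that comes to 43.0 kcal/mol. Viewed as a shift, going from electronic energy to free energy (low modes after Grimme, 1 M) at B3LYP-D3(BJ)/def2-SVP in the gas phase lowers the barrier, counted from the reactant at its lowest located minimum, by 2.5 kcal/mol.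

One question remains about the saddle point itself: what happens when the geometries stay as they are and only the method for the energy changes? The barrier in electronic energy above the reactant at its lowest located minimum in the gas phase, always with the saddle point and the minima on both sides as optimised at B3LYP-D3(BJ)/def2-SVP, comes to 39.5 kcal/mol at B3LYP-D3(BJ)/def2-SVP, 44.6 kcal/mol at PBE0-D3(BJ)/def2-SVP, 43.0 kcal/mol at ωB97X-D/6-311+G(d,p), 44.3 kcal/mol at ωB97X-D/def2-TZVP and 45.6 kcal/mol at ωB97M-V/def2-TZVP. Each of these can also be held against the level that supplied the geometries. In the first comparison, set against B3LYP-D3(BJ)/def2-SVP, PBE0-D3(BJ)/def2-SVP//B3LYP-D3(BJ)/def2-SVP raises the barrier, counted from the reactant at its lowest located minimum, by 5.0 kcal/mol, both in electronic energy in the gas phase. In the second, set against B3LYP-D3(BJ)/def2-SVP, ωB97X-D/6-311+G(d,p)//B3LYP-D3(BJ)/def2-SVP raises the barrier, counted from the reactant at its lowest located minimum, by 3.5 kcal/mol, both in electronic energy in the gas phase. In the third, set against B3LYP-D3(BJ)/def2-SVP, ωB97X-D/def2-TZVP//B3LYP-D3(BJ)/def2-SVP raises the barrier, counted from the reactant at its lowest located minimum, by 4.8 kcal/mol, both in electronic energy in the gas phase.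

Where does the step lead? The path has a reaction energy of -0.1 kcal/mol in electronic energy between the minima at the two ends of the path at B3LYP-D3(BJ)/def2-SVP in the gas phase. The path also has a reaction energy of 1.0 kcal/mol in electronic energy between the minima at the two ends of the path at ωB97M-V/def2-TZVP//B3LYP-D3(BJ)/def2-SVP in the gas phase.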